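`CC(=O)[CH:3]=[N+:8]=[N-:4].C[C:1](C)=[CH2:6]`

Which bonds have to be made between C3 and C6 and between N4 and C1, and which bonds give up order along C3-N8, C6-C1 and N8-N4? You read them off the reaction as drawn: `CC(=O)[CH:3]=[N+:8]=[N-:4].C[C:1](C)=[CH2:6]>>CC(=O)[C@@H:3]1[N:8]=[N:4][C:1](C)(C)[CH2:6]1`. The step drawn here, read from left to right, is a 1,3-dipolar cycloaddition of a diazo compound to an alkene.

Take the left-hand molecule, `CC(=O)[CH:3]=[N+:8]=[N-:4]`: what is it? It is diazoacetone, with a chain of three atoms, C3, N8 and N4, the formal plus charge on the central N8 and the formal minus charge on the terminal N4. C3 carries one hydrogen and an acetyl group, so the carbonyl group stands directly on the diazo carbon. The partner, `[CH2:6]=[C:1](C)C`, is isobutene: C6 is the methylene end of its double bond, and C1 is the other end, with two methyl groups on it.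

Which atoms meet? Two bonds form: C3-C6 joins the diazo carbon to the methylene end, and N4-C1 joins the terminal nitrogen to the carbon with the two methyl groups. The double bond C6-C1 drops to a single bond, and C3-N8 drops to a single bond as well. And N8-N4? It is drawn as a double bond on both sides of the arrow.

What do you have on the right? A ring of five atoms, closed by the two new bonds, with no formal charge on either nitrogen. C3 now bears the acetyl group, its hydrogen, N8 and C6, and is drawn as a stereocentre; C1 bears its two methyl groups, N4 and C6.

Counted from the separated molecules: electronic energies, gas phase, geometries from B3LYP-D3(BJ)/def2-SVP throughout. 16.3 kcal/mol at B3LYP-D3(BJ)/def2-SVP, 19.2 kcal/mol at B3LYP-D3(BJ)/def2-TZVP: this step's barrier moves by +2.9 kcal/mol between the two. The class's own record, 633 steps computed alike: a median move of +2.9 kcal/mol, eight of ten from +2.1 kcal/mol to +4.3 kcal/mol: this step lies inside that span. Add the class's median to a barrier at B3LYP-D3(BJ)/def2-SVP: in eight of ten or more of these steps the sum lay within 1.4 kcal/mol of the barrier at B3LYP-D3(BJ)/def2-TZVP; on a next step of the class allow for as much. Tried on this step: 19.2 kcal/mol expected, 19.2 kcal/mol found at B3LYP-D3(BJ)/def2-TZVP: off by 0.0 kcal/mol, inside the allowance.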